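`CC(=O)/[CH:9]=[N+:2](/C)[O-:3].COC[C:4]#[N:6]>>COC[C:4]1=[N:6][C@@H:9](C(C)=O)[N:2](C)[O:3]1`

`CC(=O)/[CH:9]=[N+:2](/C)[O-:3].c1coc([C:4]#[N:6])n1>>CC(=O)[C@@H:9]1[N:2](C)[O:3][C:4](c2ncco2)=[N:6]1`

The two reactions shown share their class: either one, taken from left to right as drawn, is a 1,3-dipolar cycloaddition of a nitrone to a cyano group.

Both reactions start from the same nitrone, in which C9 carries a hydrogen and an acetyl group and is double-bonded to N2, and N2 bears a methyl group and O3; N2 has a formal positive charge and O3 a formal negative one. Beside it on the left-hand side of each reaction stands a molecule with a cyano group, C4 triple-bonded to N6. The right-hand side of each holds one molecule, a five-membered ring of C4, N6, C9, N2 and O3 with no formal charges. Two bonds are present on that side and absent on the left: C9-N6 and O3-C4. C9-N2 drops to a single bond, and N6-C4, triple on the left-hand side, is a double bond in the ring. The one group that is changed sits on C4. In the methoxymethyl member it is a methoxymethyl group, joined to C4 through its methylene carbon; in the oxazol-2-yl member it is an oxazole ring, joined to C4 through the ring carbon between its oxygen and its nitrogen. On the left-hand side C4 is the cyano carbon, on the right-hand side the ring carbon bonded to O3 and N6; on both sides the group stands directly on this atom whose bonds change.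

Reactants and products keep their gas-phase structures, and the solvent model is applied to these in a single-point calculation; reaction energies are ranked with their signs, the more negative being the lower, and not ranked at 1.0 kcal/mol or less apart; both reaction energies are defined alike: the difference between the separate, relaxed molecules of the two sides, with the left-hand side subtracted; neither the kind of energy nor the level changes: each number is an electronic reaction energy at B3LYP-D3(BJ)/def2-SVP. The methoxymethyl member's reaction energy in the gas phase amounts to -23.0 kcal/mol, the oxazol-2-yl member's to -24.1 kcal/mol; the difference comes to 1.1 kcal/mol, and the lower value belongs to the oxazol-2-yl member. For the reaction energy in a conductor-like polarizable continuum model of acetonitrile the calculation returns -17.0 kcal/mol for the methoxymethyl member and -20.2 kcal/mol for the oxazol-2-yl member; the difference comes to 3.2 kcal/mol, and the lower value belongs to the oxazol-2-yl member. The difference, the oxazol-2-yl member's reaction energy less the methoxymethyl member's, is itself a reaction energy: that of a formal exchange, the oxazol-2-yl member's reaction run forwards and the methoxymethyl member's run backwards. As the medium changes, the methoxymethyl member's reaction energy shifts by +6.0 kcal/mol, the oxazol-2-yl member's by +3.9 kcal/mol; the difference between the two changes by 2.1 kcal/mol, from -1.1 kcal/mol to -3.2 kcal/mol. In this class, where 48 pairs of 43 reactions are counted, signs aside, the median is 5.1 kcal/mol for a reaction energy's shift and 0.7 kcal/mol for a difference's change, and 2.6 kcal/mol bounds the change in eight pairs out of ten; a lower member can be named in the gas phase in 27 pairs: in the conductor-like model of acetonitrile the same member is lower in 25, the other in 2, and the call is too close in none; this pair is part of that count. For one more pair from the class, carry the difference in the gas phase over unchanged; eight times out of ten the difference in the conductor-like model of acetonitrile lies within 2.6 kcal/mol of that; the lower member stays the lower in 25 of 27 pairs that can be ranked; single reaction energies are shifted at least twice as much, 5.1 kcal/mol against 0.7 kcal/mol in the median; what is measured is the change of medium, not the error of the continuum model. In this pair the difference changes by 2.1 kcal/mol, within the rule's 2.6 kcal/mol; and the oxazol-2-yl member keeps the lower reaction energy from the gas phase to the conductor-like model of acetonitrile.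

How often such an estimate holds was counted on some computed cases of the class; for further cases it may hold less often.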